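Start with the groups around each carbonyl. In `C(=O)(c1nn2c([CH2:1][N:4]([CH2:2]C2)[C:6]([c:7]2occ[c:5]2C)=[O:3])c1)Nc1ccccc1`, molecule A, the carbonyl carbon C6 carries a furan ring through C7, and C7 is bonded to the ring oxygen of the furan and to C5, which bears a methyl group. Its amide nitrogen N4 sits in a piperazine ring fused to a pyrazole, with the methylene carbons C1 and C2 beside it. In `CN(C[C:12](=[O:9])[N:8]1[CH2:11][C@H](n2nc(-c3ccc(Oc4ccccc4)cc3)c3c(N)ncnc32)C[CH2:10]1)C`, molecule B, the carbonyl carbon C12 carries a dimethylaminomethyl group, and its amide nitrogen N8 sits in a pyrrolidine ring, with the methylene carbons C10 and C11 beside it.

Each shows a turn about the bond from carbon to nitrogen in a tertiary amide. At the nitrogen you find the same pattern in both: the carbonyl carbon plus ring methylene carbons on both sides. At the carbonyl carbon the pattern parts, for C6 bears an aromatic ring carbon and C12 an open-chain methylene carbon. How far apart do the drawings go? The molecules differ in more than the groups beside the axis. Away from the axis, molecule A carries a phenylamide on its pyrazole, while molecule B carries an aminopyrazolopyrimidine with a phenoxyphenyl group on a carbon of its pyrrolidine.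

OrbMol v2 (a neural network potential) provided both geometries and energies. Take molecule A now, where C1 is bonded straight to a pyrazole carbon and C2 reaches a pyrazole nitrogen through a further methylene carbon. Which ring carbon faces O3? C2 and C1 of molecule A trade places: C2 is on the side of O3 before the turn, C1 after the turn. Read the torsions together. At the saddle point the torsion O3-C6-N4-C2 of molecule A comes to 62°; it is about 0° before the turn and about 150° after the turn. The torsion angle O3-C6-N4-C1 of molecule A is about -150° before the turn, -66° at the saddle point and about 0° after the turn. At the saddle point C2 and C1 of molecule A straddle the carbonyl plane and lean toward O3. What of the axis bond? C6-N4 of molecule A moves from 1.37 Å through 1.44 Å at the saddle to 1.38 Å. And the nitrogen? Before the turn the sum of the three bond angles at N4 of molecule A is 354°, at the transition state about 335°, after the turn 354°. What is the furan doing meanwhile? The group joined through C7-C6 of molecule A turns as well. The tilt about C7-C6, counted from flat, of molecule A is about 30° before the turn, about 0° in the transition structure and about 25° after the turn. C6-C7 of molecule A reads 1.45 Å at the transition state, against 1.48 Å before the turn and 1.48 Å after the turn.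

The potential stands in for ωB97M-V/def2-TZVPD. Turn to molecule B, where C11 is bonded to the ring carbon bearing the fused heteroaromatic group and C10 to a plain methylene carbon. Which carbon faces O9? The side of O9 of molecule B is held by C11 before the turn and by C10 after the turn. And its axis bond? At the saddle point C12-N8 of molecule B comes to 1.44 Å; it is 1.37 Å before the turn and 1.36 Å after the turn.

Barriers count from the starting form, in gas-phase electronic energy. The climbs end at a saddle point 13.8 kcal/mol above the start for molecule A and a saddle point 19.3 kcal/mol above the start for molecule B. One starting conformer of each molecule was followed. Where do the turns finish? Counted from the start, the final form of molecule B is 3.1 kcal/mol higher. Counted from the start, the final form of molecule A is 1.4 kcal/mol higher. From there you face 12.4 kcal/mol for the reverse step of molecule A. A single saddle point was found in each molecule, and more may exist. Which molecule has the cheaper climb? Molecule A passes over a barrier 5.5 kcal/mol lower than that of molecule B.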